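When `O=C=C(Cl)Cl` meets `CCCC#CC(F)(F)F`, which carbon of the triple bond ends up on the carbonyl carbon?

Start with the atoms. In `O=[C:2]=[C:9](Cl)Cl` you have the carbonyl carbon C2, double-bonded to C9, and C9 carries the two chlorines. In `CCC[C:3]#[C:4]C(F)(F)F` you have C3, which bears the propyl group, and C4, which bears the trifluoromethyl group. Each of the two carbons of the first molecule has to find a partner in the second, and there are two ways to pair them.

Here is the lighter-group carbon to carbonyl carbon path: `O=[C:2]=[C:9](Cl)Cl.CCC[C:3]#[C:4]C(F)(F)F>>CCC[C:3]1=[C:4](C(F)(F)F)[C:9](Cl)(Cl)[C:2]1=O`. On this path C2-C3 forms and C9-C4 forms. Now the heavier-group carbon to carbonyl carbon path: `O=[C:2]=[C:9](Cl)Cl.CCC[C:3]#[C:4]C(F)(F)F>>CCC[C:3]1=[C:4](C(F)(F)F)[C:2](=O)[C:9]1(Cl)Cl`. On this one C2-C4 forms and C9-C3 forms. On each path C9-C2 drops to a single bond and C3-C4 drops from a triple to a double bond.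

Look at what you get, `CCCC1=C(C(F)(F)F)C(Cl)(Cl)C1=O` and `CCCC1=C(C(F)(F)F)C(=O)C1(Cl)Cl`: each contains a four-membered ring. In the first, the ring carbonyl is bonded to the propyl-bearing carbon and the dichlorinated carbon to the trifluoromethyl-bearing one. In the second, those neighbours are swapped.

Two things are open, then. How far has each new bond come at each transition state? And how high is each barrier?

Take the bonds, and for them you need a yardstick: the bond orders are of Wiberg's kind, in the IAO basis, at B3LYP-D3(BJ)/def2-SVP. Begin with the lighter-group carbon to carbonyl carbon path. In the calculation, C2-C3 has covered 51% of the way to its product bond order at the transition state of the lighter-group carbon to carbonyl carbon path, and C9-C4 has covered 13% of the way to its product bond order. What of the pair as a whole? The two forming bonds have made 32% of their change in bond order on average.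

Now go over to the heavier-group carbon to carbonyl carbon path. Here C2-C4 has covered 40% of the way to its product bond order at the transition state of the heavier-group carbon to carbonyl carbon path, and C9-C3 has covered 8% of the way to its product bond order. And the pair? The two forming bonds have made 24% of their change in bond order on average.

So much for the bonds; now you want energies. Here the level is ωB97M-V/def2-TZVP//B3LYP-D3(BJ)/def2-SVP in the gas phase, energies are told in electronic energy and a barrier is measured from the separated molecules, save where something else is named. Put the two transition states side by side, and the calculation tells you that from the heavier-group carbon to carbonyl carbon path to the lighter-group carbon to carbonyl carbon path the barrier in electronic energy above the separated molecules at ωB97M-V/def2-TZVP//B3LYP-D3(BJ)/def2-SVP in the gas phase goes up by 7.1 kcal/mol, from 15.2 kcal/mol to 22.3 kcal/mol. There is your answer to the opening question: the heavier-group carbon to carbonyl carbon path is favoured over the lighter-group carbon to carbonyl carbon path, of the paths computed.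

What sets the two transition states apart? Ask first where they stand on their paths. The transition state is early in both paths, and the mean share of their change in bond order that the two forming bonds have made at the transition state of the heavier-group carbon to carbonyl carbon path, 24%, is smaller than that at the transition state of the lighter-group carbon to carbonyl carbon path, 32%.

Next, how evenly do the two new bonds grow? The synchronicity at the transition state of the heavier-group carbon to carbonyl carbon path, 0.32, is smaller than that at the transition state of the lighter-group carbon to carbonyl carbon path, 0.41. Which bond has come further within each transition state? C2-C4 is further along than C9-C3 at the transition state of the heavier-group carbon to carbonyl carbon path, and at the transition state of the lighter-group carbon to carbonyl carbon path, C9-C4 is less advanced than C2-C3.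

What about the two products you drew at the start? The reaction energy in electronic energy between the separate, relaxed molecules of the two sides at ωB97M-V/def2-TZVP//B3LYP-D3(BJ)/def2-SVP in the gas phase on the heavier-group carbon to carbonyl carbon path, -58.0 kcal/mol, is lower than that on the lighter-group carbon to carbonyl carbon path, -56.2 kcal/mol.

One pair of numbers remains for you to set beside the barriers you have already seen. The barrier in electronic energy above the separated molecules at B3LYP-D3(BJ)/def2-SVP in the gas phase on the lighter-group carbon to carbonyl carbon path, 14.8 kcal/mol, is higher than that on the heavier-group carbon to carbonyl carbon path, 8.6 kcal/mol.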